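The question: which bonds change in the step `[BH3-:1][NH3+:5].C/[N:4]=[CH:9]/c1ccco1>>[BH2:1][NH2:5].C[NH:4][CH2:9]c1ccco1`, and what barrier does the calculation find for it? As drawn, from left to right, this step is a transfer of two hydrogens from an amine borane to an imine. On the imine, N4 carries a methyl group, and C9 carries one hydrogen and a furan ring, a five-membered ring with one oxygen, bound through the ring carbon next to that oxygen. N4 and C9 are joined by a double bond. In the amine borane, B1 and N5 are joined by a single bond. B1 bears three hydrogens, among them H1, and a formal negative charge; N5 bears three hydrogens, among them H5, and a formal positive charge. H5 leaves N5 and passes to N4: the H5-N5 bond breaks and the H5-N4 bond forms. H1 leaves B1 and passes to C9: the B1-H1 bond breaks and the H1-C9 bond forms. C9-N4 drops to a single bond. In the product `[BH2:1][NH2:5]`, B1 and N5 each carry two hydrogens and no formal charge. Each barrier stands above the separated molecules; all barriers rest on electronic energies from B3LYP-D3(BJ)/def2-SVP; every structure stays as optimised in the gas phase; a solvent model changes the energy alone. The barrier of this step is 6.7 kcal/mol in the gas phase, 11.8 kcal/mol in a conductor-like polarizable continuum model of toluene, and the shift is +5.1 kcal/mol. Across the 117 steps counted in this class, the median of the shifts is +5.2 kcal/mol, and +3.7 kcal/mol to +6.1 kcal/mol is the span of eight in ten; this step is one of the counted; it lies within that span. For a further step that belongs to this class, the estimate of the barrier in the conductor-like model of toluene is the value in the gas phase plus 5.2 kcal/mol; that estimate has a margin of 1.5 kcal/mol (so far does the span reach from its median); that margin is on the change of medium alone. On the present step 6.7 kcal/mol plus 5.2 kcal/mol comes out at 11.9 kcal/mol; the barrier computed in the conductor-like model of toluene is 11.8 kcal/mol; the two lie 0.1 kcal/mol apart, inside the margin; the barrier in the gas phase, left as it is, lies 5.1 kcal/mol from the value computed in the conductor-like model of toluene. On the same geometries the more reliable ωB97M-V/def2-TZVP gives this step a gas-phase barrier of 13.8 kcal/mol.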